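`CC(C)(C)OC(=O)[C@@:7]1(C)[CH2:3][C:2](=O)[O:8]1`

Let us start with what we can read off the board. Each molecule is a four-membered lactone ring. Going round the ring we meet C7, C3, C2 and O8, and C2 also carries the carbonyl oxygen. C3 is a plain methylene. C7 bears a methyl group and one other group, and that other group is all that separates our two molecules. We have the tert-butoxycarbonyl member, `CC(C)(C)OC(=O)[C@@:7]1(C)[CH2:3][C:2](=O)[O:8]1`, and the propyl member, `CCC[C@@:7]1(C)[CH2:3][C:2](=O)[O:8]1`. Each ring falls apart into an alkene and carbon dioxide. C7-O8 breaks, C3-C2 breaks, C3-C7 rises to a double bond and O8-C2 rises to a double bond. The group we vary therefore sits directly on an atom that loses a bond.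

What should that group do to the barrier? We have a blind forecast for this pair. The forecaster reasoned that C7-O8 would stretch first. The forecaster expected positive charge to build up at C7. The forecaster reasoned that a propyl group would release electron density to that carbon. It argued that the ester group would withdraw electron density from C7. The forecaster concluded that the propyl member would have the lower barrier by a noticeable gap.

Barriers are counted from the reactant at its lowest located minimum; unless something else is named they are given in electronic energy, in the gas phase, at ωB97M-V/def2-TZVP//B3LYP-D3(BJ)/def2-SVP. The blind forecast that the propyl member would have the lower barrier holds: the barrier in electronic energy above the reactant at its lowest located minimum at ωB97M-V/def2-TZVP//B3LYP-D3(BJ)/def2-SVP in the gas phase for the tert-butoxycarbonyl member, 41.0 kcal/mol, is higher than that for the propyl member, 38.0 kcal/mol. As to the size of the gap, the blind forecast of 4.0 kcal/mol for the gap by which the propyl member would lie below the other, both barriers taken in electronic energy above the reactant at its lowest located minimum at ωB97M-V/def2-TZVP//B3LYP-D3(BJ)/def2-SVP in the gas phase, came out 1.0 kcal/mol too large, which counts as a hit. Side by side, the barrier in electronic energy above the reactant at its lowest located minimum at ωB97M-V/def2-TZVP//B3LYP-D3(BJ)/def2-SVP in the gas phase of the tert-butoxycarbonyl member lies 3.0 kcal/mol above that of the propyl member.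

Now we go to the two transition states and take the breaking bonds one at a time. By bond order is meant the Wiberg bond order in the IAO basis, at B3LYP-D3(BJ)/def2-SVP. The group we changed sits on C7, and the breaking bond at that carbon is C7-O8. The other breaking bond is C3-C2, and its atom C3 is bonded to C7. C7-O8 is further along than C3-C2 at the transition state of the propyl member, and at the transition state of the tert-butoxycarbonyl member, C3-C2 is less advanced than C7-O8. Distances and progress come next, for the pair: the two members are about the same in the C3-C2 distance, the C7-O8 distance, the mean share of their change in bond order that the two breaking bonds have made and the synchronicity, all at the transition state. Where each saddle point stands on the path is our next question, and the transition state is central in both members.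

Then we go on to the end of the step, in the alkene and carbon dioxide, where the reaction energy in electronic energy between the separate, relaxed molecules of the two sides at ωB97M-V/def2-TZVP//B3LYP-D3(BJ)/def2-SVP in the gas phase for the propyl member, -5.1 kcal/mol, is higher than that for the tert-butoxycarbonyl member, -9.5 kcal/mol. We close with one more look at the two barriers: the barrier in electronic energy above the reactant at its lowest located minimum at B3LYP-D3(BJ)/def2-SVP in the gas phase for the propyl member, 33.5 kcal/mol, and that for the tert-butoxycarbonyl member, 34.4 kcal/mol, are about the same.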